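`CC[N:8]=[N+:4]=[N-:6].c1coc([C:1]#[CH:9])n1>>CC[n:8]1[n:4][n:6][c:1](-c2ncco2)[cH:9]1`

`CC[N:8]=[N+:4]=[N-:6].Fc1cc(F)cc([C:1]#[CH:9])c1>>CC[n:8]1[n:4][n:6][c:1](-c2cc(F)cc(F)c2)[cH:9]1`

Each of the two reactions drawn here, read from left to right, is a 1,3-dipolar cycloaddition of an azide to an alkyne.

In the oxazol-2-yl member and the 3,5-difluorophenyl member alike, one partner is ethyl azide: a chain of three nitrogen atoms with the ethyl group on N8, the formal positive charge on the central N4 and the formal negative charge on the terminal N6. The other partner in each member is a terminal alkyne, whose triple bond joins C9, which carries a hydrogen, to C1, which carries a ring substituent. Two bonds form in both members: N8-C9 and N6-C1. The drawing marks no bond as broken, and every atom of both partners stays in the product. N8, N4, N6, C1 and C9 close into a five-membered ring, a triazole, in which N8-N4, N4-N6 and C9-C1 persist as ring bonds.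

The one change between the members is the group on C1. In the oxazol-2-yl member it is a five-membered ring holding one oxygen and one nitrogen, attached through the carbon that lies between those two atoms. In the 3,5-difluorophenyl member it is a benzene ring with fluorine on the two carbons meta to the point of attachment. Either group sits directly on C1, an atom that gains a new bond, and next to C9. The products are the corresponding triazoles, with the ethyl group on N8, the varied group on C1 and a hydrogen on C9.

The numbers compared are electronic energies in the gas phase; both members' barriers are counted from the separated molecules; no structure is optimised anew for either level: the geometries are those of B3LYP-D3(BJ)/def2-SVP; two barriers that lie 1.0 kcal/mol or less apart count as too close to call. At B3LYP-D3(BJ)/def2-SVP the calculation gives 13.2 kcal/mol for the oxazol-2-yl member and 14.1 kcal/mol for the 3,5-difluorophenyl member, a gap of 0.9 kcal/mol: too close to call. The barriers at ωB97M-V/def2-TZVP are 18.2 kcal/mol for the oxazol-2-yl member and 19.3 kcal/mol for the 3,5-difluorophenyl member, a gap of 1.1 kcal/mol with the oxazol-2-yl member as the lower. Between B3LYP-D3(BJ)/def2-SVP and ωB97M-V/def2-TZVP the two barriers move by +5.0 kcal/mol (the oxazol-2-yl member) and +5.2 kcal/mol (the 3,5-difluorophenyl member): the gap (the 3,5-difluorophenyl member's barrier less the oxazol-2-yl member's) goes from +0.9 kcal/mol to +1.1 kcal/mol and so moves by 0.2 kcal/mol. Taking the counted pairs of the class together, 420 pairs of 327 reactions, the same change of level moves a barrier by 6.0 kcal/mol in the median and a pair's gap by 0.4 kcal/mol, sizes without sign; eight of ten gaps move by 0.7 kcal/mol or less; among the 226 pairs with a called gap at B3LYP-D3(BJ)/def2-SVP the order is the same at ωB97M-V/def2-TZVP for 192, the other way round for 1 and too close to call for 33; this pair is among those counted. For a further pair of this class, the estimate of the gap at ωB97M-V/def2-TZVP is the gap at B3LYP-D3(BJ)/def2-SVP, to within 0.7 kcal/mol in eight cases of ten; against a gap's 0.4 kcal/mol, a barrier's own median move is 6.0 kcal/mol: twice as much or more; these numbers leave aside how near either level comes to the truth. With 0.2 kcal/mol, the move of this pair's gap lies within the 0.7 kcal/mol that eight of ten keep; too close to call at B3LYP-D3(BJ)/def2-SVP, the pair's order is called at ωB97M-V/def2-TZVP: the oxazol-2-yl member has the lower barrier.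

How often such an estimate holds was counted on some computed cases of the class; for further cases it may hold less often.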